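`Clc1ccc[c:9]([N:7]=[N+:3]=[N-:2])[n:6]1>>Clc1ccc[c:9]2[n:7][n:3][n:2][n:6]12`

`c1cc(-c2ccoc2)[n:6][c:9]([N:7]=[N+:3]=[N-:2])c1>>c1cc(-c2ccoc2)[n:6]2[n:2][n:3][n:7][c:9]2c1`

The two reactions drawn here belong to one class: read from left to right, each is an azide-tetrazole ring closure.

A single group separates the two structures: the chloro member carries a chlorine atom on a ring carbon of a pyridine, and the 3-furyl member carries on that same ring carbon a furan ring linked through a carbon-carbon bond. Everything else in the two reactants is identical. Each reactant is a pyridine with an azide group on C9, a ring carbon next to the ring nitrogen N6. The azide is a chain of three nitrogen atoms: N7 is attached to C9, N3 is the central atom with a formal positive charge, and N2 is the terminal atom with a formal negative charge. The changed group stands on the other ring carbon next to N6, one bond away from an atom that gains a bond. In both reactions N6-N2 forms, between the pyridine nitrogen and the end of the azide, and no bond breaks as drawn. C9-N7 gains double-bond character. The new five-membered ring consists of C9, N7, N3, N2 and N6 and shares C9 and N6 with the six-membered ring. The products are fused bicycles of a tetrazole and a pyridine ring, with N6 bonded to three ring atoms.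

Both members' barriers are counted from the reactant at its lowest located minimum; at 1.0 kcal/mol or less a gap counts as too close to call; the numbers compared are barriers at B3LYP-D3(BJ)/def2-SVP in the gas phase; no structure is optimised anew for the other kind of energy: geometries and harmonic frequencies are those of B3LYP-D3(BJ)/def2-SVP; the free energies are for 298.15 K, each molecule taken as an ideal gas at 1 atm.

The chloro member comes to a barrier of 22.9 kcal/mol in electronic energy, the 3-furyl member to one of 19.6 kcal/mol: the two lie 3.3 kcal/mol apart, and the 3-furyl member has the lower barrier.

The barriers in free energy are 23.3 kcal/mol for the chloro member and 20.1 kcal/mol for the 3-furyl member: the 3-furyl member has the lower barrier, by 3.2 kcal/mol.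

With the change of the kind of energy the chloro member's barrier moves by +0.4 kcal/mol and the 3-furyl member's by +0.5 kcal/mol: the gap (the 3-furyl member's barrier less the chloro member's) goes from -3.3 kcal/mol to -3.2 kcal/mol and so moves by 0.1 kcal/mol.

Across 442 counted pairs of 386 reactions in this class, a gap moves by 0.1 kcal/mol in the median where a barrier moves by 0.3 kcal/mol (sizes alone), and by 0.3 kcal/mol or less in eight pairs of ten; the order that is called in electronic energy, in 85 pairs, stands in free energy in 82, is turned round in none and is too close to call in 3; this pair is among those counted.

Should a further pair of this class come up, the gap in free energy is usually found within 0.3 kcal/mol of the gap in electronic energy; against a gap's 0.1 kcal/mol, a barrier's own median move is 0.3 kcal/mol: twice as much or more; none of these numbers says how accurate the harmonic treatment is.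

With 0.1 kcal/mol, the move of this pair's gap lies within the allowance of 0.3 kcal/mol; and the order stands: the lower barrier is the 3-furyl member's in electronic energy and in free energy.

How often such an estimate holds was counted on some computed cases of the class; for further cases it may hold less often.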